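`C[Si](C)(C)O/[CH:2]=[CH:9]/[O:1][CH2:5]/[CH:6]=[CH:8]/C`

Notes for later, keeping the labels straight. C2 carries the trimethylsilyloxy group and is double-bonded to C9. C9 carries O1, and O1 is joined to the methylene carbon C5. C5 is joined to C6, and C6 is double-bonded to C8, which bears a methyl group. Written out, that is a chain of six atoms, C2, C9, O1, C5, C6, C8, with a carbon-carbon double bond at each end and the oxygen next to the middle of it. The silyloxy group and the methyl group stand outside this chain, on its two terminal carbons.

As drawn: `C[Si](C)(C)O/[CH:2]=[CH:9]/[O:1][CH2:5]/[CH:6]=[CH:8]/C>>C[Si](C)(C)O[C@H:2]([C@H:8](C)[CH:6]=[CH2:5])[CH:9]=[O:1]`.

As drawn, from left to right, this step is a Claisen-type [3,3]-sigmatropic rearrangement of an allyl vinyl or allyl aryl ether, sulfide or amine.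

Reading across the arrow, C2-C8 forms, joining the two ends of the chain, and O1-C5 breaks, in the middle of it. C9-O1 rises to a double bond, C5-C6 rises to a double bond, C2-C9 drops to a single bond and C6-C8 drops to a single bond. In the product C9 is an aldehyde carbon with O1 as its oxygen, C2 still holds the silyloxy group, C8 still holds the methyl group, and C5 and C6 form a vinyl group on C8. C2 and C8 are both stereocentres there.

Two conventions for these notes. Unless the sentence names something else, read every energy as electronic energy at B3LYP-D3(BJ)/def2-SVP in the gas phase and every barrier as measured from the minimum at the reactant end of the path. By bond order is meant the Wiberg bond order in the IAO basis.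

The atoms to watch along the path are C2, C8, O1 and C5. 2% of the way along the stretch of the path in which the bonds change, the electronic energy at B3LYP-D3(BJ)/def2-SVP in the gas phase lies 13.0 kcal/mol above the minimum at the reactant end of the path; C2-C8 measures 2.77 Å (bond order 0.02), O1-C5 measures 1.51 Å (0.85).

Where does the transition state lie? The transition state is reached at 39% of the stretch of the path in which the bonds change. The calculation has the six chain atoms in a ring at that point, shaped as a boat: they lie roughly as in the boat form of cyclohexane.

The climb comes out as a barrier of 23.9 kcal/mol at B3LYP-D3(BJ)/def2-SVP in the gas phase, in electronic energy, above the minimum at the reactant end of the path. Beside it stands a barrier of 33.2 kcal/mol at ωB97M-V/def2-TZVP//B3LYP-D3(BJ)/def2-SVP in the gas phase, in electronic energy, above the minimum at the reactant end of the path.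

How far have the two bonds gone at the saddle point? The two forming and breaking bonds have made 44% of their change in bond order at the transition state, on average: by that measure (under 40% early, over 60% late) it is central; where it lies on the way, in per cent of the stretch, is another measure.

Do the two bonds change together or one after the other? Along the path O1-C5 changes before C2-C8. Tracking each bond on its own, O1-C5 has made half of its change by 29% of the stretch of the path in which the bonds change, while C2-C8 has made half of its change by 63% of that stretch. The path has a single stage.

Now look again at C2-C8 and O1-C5. 75% of the way along the stretch of the path in which the bonds change, the electronic energy at B3LYP-D3(BJ)/def2-SVP in the gas phase lies 14.9 kcal/mol above the minimum at the reactant end of the path; C2-C8 measures 2.05 Å (bond order 0.63), O1-C5 measures 2.48 Å (0.05). From the point at 75% of that stretch the energy has 31.7 kcal/mol yet to fall to the minimum at the product end of the path. The step has a reaction energy of -16.8 kcal/mol at B3LYP-D3(BJ)/def2-SVP in the gas phase, in electronic energy, between the minima at the two ends of the path.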